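`C[S@:9]([CH2:2][C:6](c1cccc(C#N)c1)=[CH2:4])=[O:3]`

The bond to be made is C4-O3 and the bond to be broken is C2-S9, in the step `C[S@:9]([CH2:2][C:6](c1cccc(C#N)c1)=[CH2:4])=[O:3]>>C[S:9][O:3][CH2:4][C:6](c1cccc(C#N)c1)=[CH2:2]`. As drawn, from left to right, this step is a [2,3]-sigmatropic rearrangement of an allylic sulfoxide or selenoxide (the Mislow-Evans type).

The reactant is a methyl sulfoxide with a stereocentre at sulfur as drawn. Its sulfur, S9, bears a methyl group, the oxygen O3 and the methylene carbon C2. C2 links S9 to the alkene carbon C6. C6 carries a six-membered aromatic ring and is double-bonded to C4, a terminal methylene carbon with two hydrogens. The aromatic ring bears a cyano group in the meta position relative to its bond to C6. In the reactant, O3 is bonded to sulfur alone, and the reacting atoms form an open chain that runs O3, S9, C2, C6, C4.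

C4-O3 forms between the two ends of that chain, and C2-S9 breaks. Three further bonds change their order in the same step: C6-C2 rises to a double bond, C4-C6 drops to a single bond, and S9-O3 drops to a single bond. The methyl group on sulfur and the cyano-substituted aromatic ring stay attached as they are on both sides of the drawn reaction.

In the product, O3 links S9 to C4, so the sulfur is two-coordinate, with the methyl group and O3 as its only substituents, and the drawing marks no stereocentre there. C2 is the new terminal methylene carbon of the alkene. At the saddle point, the reacting atoms S9, C2, C6, C4 and O3 form a ring of five atoms.

In this class one molecule passes through the saddle point; level, geometries and harmonic frequencies: B3LYP-D3(BJ)/def2-SVP, gas phase; both barriers count from the reactant at its lowest located minimum. Vibrations keep half a quantum each even at absolute zero: the zero-point energy; its change on the way to the saddle point goes into the barrier. The barrier goes from 11.8 kcal/mol in electronic energy to 11.0 kcal/mol with zero-point energy: by -0.8 kcal/mol. Four in five of 114 counted reactions of the class show a correction from -1.0 kcal/mol to -0.5 kcal/mol, median -0.7 kcal/mol. Taking 0.7 kcal/mol off the electronic barrier of each of these reactions gave the one with zero-point energy to within 0.3 kcal/mol in at least four cases in five: the margin to keep. Here: 11.8 kcal/mol less 0.7 kcal/mol leaves 11.1 kcal/mol, against 11.0 kcal/mol computed: 0.1 kcal/mol apart, inside the margin. This step's electronic barrier is better taken from ωB97M-V/def2-TZVP, which on the same geometries gives 24.3 kcal/mol.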